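`C[n:6]1[n:9][n:7][c:3](-c2ccc(C3CCC3)cc2)[n:5]1`

The bonds that have to be broken are C3-N7 and N6-N9, as the labels of `C[n:6]1[n:9][n:7][c:3](-c2ccc(C3CCC3)cc2)[n:5]1>>C[N-:6][N+:5]#[C:3]c1ccc(C2CCC2)cc1.[N:9]#[N:7]` show. As for bonds to be made, each bond of the products links a pair of atoms already bonded in the reactant. As drawn, from left to right, this step is a loss of dinitrogen from a 2,5-disubstituted tetrazole to a nitrile imine.

The reactant, `C[n:6]1[n:9][n:7][c:3](-c2ccc(C3CCC3)cc2)[n:5]1`, is a five-membered ring of four nitrogen atoms and one carbon atom, and it bears no formal charge as drawn. Going round the ring, the atoms run N6, N9, N7, C3, N5, and N5 closes back onto N6. N6 carries the methyl group, and it is the one ring nitrogen with a substituent. C3 carries the aryl group, a benzene ring with a cyclobutyl group para to C3. N5, N7 and N9 carry no substituent. The two atoms that leave, N9 and N7, are neighbours in the ring, and each is tied to the remainder by one of the two bonds that break: N9 to N6 by N6-N9, N7 to C3 by C3-N7. N5 is the one ring atom that belongs to neither of these bonds.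

Breaking the two bonds gives `[N:9]#[N:7]`, in which N9 and N7 are joined by a triple bond, and the open chain `C[N-:6][N+:5]#[C:3]c1ccc(C2CCC2)cc1`, which has a triple bond between C3 and N5, a formal positive charge on N5 and a formal negative charge on N6. N6 still bears the methyl group, and C3 still bears the aryl group. Counted from the reactant at its lowest located minimum: electronic energies, gas phase, geometries from B3LYP-D3(BJ)/def2-SVP throughout. 44.0 kcal/mol at B3LYP-D3(BJ)/def2-SVP, 40.3 kcal/mol at B3LYP-D3(BJ)/def2-TZVP: this step's barrier moves by -3.7 kcal/mol between the two. For that change the class's median is -3.5 kcal/mol over 125 steps computed alike; eight of ten lie between -3.8 kcal/mol and -3.2 kcal/mol; this step lies inside that span. The barrier at B3LYP-D3(BJ)/def2-SVP with the class's median added came within 0.3 kcal/mol of the barrier at B3LYP-D3(BJ)/def2-TZVP in eight of ten or more of these steps: allow for as much on a next step of the class. This step's own sum, 40.5 kcal/mol, misses its barrier at B3LYP-D3(BJ)/def2-TZVP by 0.2 kcal/mol: within the allowance.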